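Exam question: for the step `C[C:4](=[S:7])[O:6][c:9]1cccc(-c2c(F)c(F)c(F)c(F)c2F)c1>>C[C:4]([S:7][c:9]1cccc(-c2c(F)c(F)c(F)c(F)c2F)c1)=[O:6]`, where along the path does the transition state lie, how high does it stand, and how far have the bonds changed there?

The answer starts at the reactant end, with the structure of `C[C:4](=[S:7])[O:6][c:9]1cccc(-c2c(F)c(F)c(F)c(F)c2F)c1`. C4 carries a methyl group, a double bond to S7 and a single bond to O6. O6 links C4 to C9, a carbon of a benzene ring. That ring carries, in the meta position to C9, a second ring with five fluorine atoms on it. As drawn, no bond of this pentafluorophenyl group forms or breaks.

The product end is `C[C:4](=[O:6])[S:7][c:9]1cccc(-c2c(F)c(F)c(F)c(F)c2F)c1`. There C9 is bonded to S7, S7 is bonded to C4, and C4 holds a double bond to O6. The methyl group stays on C4, and both rings appear unchanged on the two sides of the drawing. Reading the two structures against each other gives the changes. C9-S7 forms and C9-O6 breaks. O6-C4 rises to a double bond, and C4-S7 drops to a single bond. O6, C4 and S7 form a chain on both sides, with C4 in the middle, and C9 passes from one end of this chain to the other.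

As drawn, from left to right, this step is a 1,3 shift of an aryl group from oxygen to sulfur in O-aryl thiono compounds.

The terms of the calculation come next. The level is B3LYP-D3(BJ)/def2-SVP in the gas phase, the energies are given in electronic energy and a barrier is counted from the minimum at the reactant end of the path, unless something else is named. Bond orders are Wiberg bond orders in the IAO basis. The path has a single stage.

The atom to watch is C9, with its distances to S7 and O6. At 27% of the stretch of the path in which the bonds change, the electronic energy at B3LYP-D3(BJ)/def2-SVP in the gas phase is 32.6 kcal/mol above the minimum at the reactant end of the path, with C9-S7 at 2.42 Å (bond order 0.23), C9-O6 at 1.64 Å (0.74).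

Where does the transition state lie? 49% of the stretch of the path in which the bonds change lies before the transition state.

How high does it stand? The climb comes out as a barrier of 41.5 kcal/mol at B3LYP-D3(BJ)/def2-SVP in the gas phase, in electronic energy, above the minimum at the reactant end of the path. Beside that value stands a barrier of 43.5 kcal/mol at ωB97M-V/def2-TZVP//B3LYP-D3(BJ)/def2-SVP in the gas phase, in electronic energy, above the minimum at the reactant end of the path.

How far have C9-S7 and C9-O6 changed at the transition state? The two forming and breaking bonds have made 54% of their change in bond order at the transition state, on average: by that measure (under 40% early, over 60% late) it is central; where it lies on the way, in per cent of the stretch, is another measure.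

Now turn once more to C9 and to its distances from S7 and O6. At 96% of the stretch of the path in which the bonds change, the electronic energy at B3LYP-D3(BJ)/def2-SVP in the gas phase is 14.7 kcal/mol above the minimum at the reactant end of the path, with C9-S7 at 1.98 Å (bond order 0.94), C9-O6 at 2.27 Å (0.04).

At 96% of that stretch the path is not yet at its end: the energy there lies 25.7 kcal/mol above the minimum at the product end of the path. The calculation gives a -11.0 kcal/mol reaction energy at B3LYP-D3(BJ)/def2-SVP in the gas phase, in electronic energy, between the minima at the two ends of the path.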